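`c1ccc(O[C@@H:5]([CH2:7][CH:8]=[CH2:9])[CH:2]=[CH2:4])cc1>>c1ccc(O/[CH:5]=[CH:2]\[CH2:4][CH2:9][CH:8]=[CH2:7])cc1`

`OC[C@H:5]([CH2:7][CH:8]=[CH2:9])[CH:2]=[CH2:4]>>OC/[CH:5]=[CH:2]\[CH2:4][CH2:9][CH:8]=[CH2:7]`

One class holds both reactions shown: taken from left to right as drawn, either one is a Cope rearrangement.

The single change between the two structures is the group on C5: a phenoxy group, joined through its oxygen, in the phenoxy member, and a hydroxymethyl group, joined through its carbon, in the hydroxymethyl member. On the left-hand side of each reaction stands an open-chain diene. Its C5 is a saturated carbon that carries the varied group, a vinyl arm made of C2 and C4, and an allyl arm made of C7, C8 and C9; the double bonds lie at C2-C4 and C8-C9. On the right-hand side stands a second open chain, with its atoms linked as C5, C2, C4, C9, C8, C7 and its double bonds at C2-C5 and C7-C8. The bond changes are the same in both members. C4-C9 forms, and C5-C7 breaks. C2-C5 rises to a double bond, as does C7-C8, while C2-C4 drops to a single bond, as does C8-C9. On both sides of each reaction the varied group stands directly on C5, one of the atoms whose bonds change.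

What is compared throughout is the reaction energy at B3LYP-D3(BJ)/def2-SVP in the gas phase; reactants and products keep the structures optimised at B3LYP-D3(BJ)/def2-SVP, where their harmonic frequencies are computed as well; reaction energies are ranked with their signs, the more negative being the lower, and not ranked at 1.0 kcal/mol or less apart; for both members the reaction energy is taken between the reactant and the product, each at its lowest located minimum, right-hand side less left-hand side; the conditions behind a free energy are an ideal gas at 1 atm for each molecule, and 298.15 K.

In electronic energy the reaction energy of the phenoxy member is -3.9 kcal/mol and that of the hydroxymethyl member -1.6 kcal/mol: the phenoxy member is lower in reaction energy by 2.3 kcal/mol.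

In free energy the phenoxy member shows a reaction energy of -3.3 kcal/mol, the hydroxymethyl member one of -1.0 kcal/mol; the phenoxy member's reaction energy is the lower of the two, by 2.3 kcal/mol.

Subtracting the phenoxy member's reaction energy from the hydroxymethyl member's gives the energy of a formal exchange: the hydroxymethyl member's reaction forwards, the phenoxy member's backwards.

As the kind of energy changes, the phenoxy member's reaction energy shifts by +0.6 kcal/mol, the hydroxymethyl member's by +0.6 kcal/mol: the difference stays at +2.3 kcal/mol, the same to the tenth.

For this class the count runs over 218 pairs, which draw on 172 reactions: a pair's difference changes by a median of 0.7 kcal/mol, against 0.6 kcal/mol for a reaction energy alone, both as sizes; in eight pairs out of ten the change is 1.1 kcal/mol or less; a lower member can be named in electronic energy in 157 pairs: in free energy the same member is lower in 135, the other in none, and the call is too close in 22; that count includes this pair.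

Looking ahead to the next pair of this class, take the difference in free energy to be its value in electronic energy: within 1.1 kcal/mol of that value eight times out of ten; of the 157 ranked pairs the ranking survives in 135; in this class one reaction energy alone shifts no more than a difference changes: 0.6 kcal/mol against 0.7 kcal/mol in the median; what is measured is the change of the kind of energy, not the error of the harmonic treatment.

The rule holds exactly here: the difference is the same to the tenth at both settings; the ranking is the same both times: the phenoxy member lies lower in electronic energy and in free energy.

How often such an estimate holds was counted on some computed cases of the class; for further cases it may hold less often.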